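I start with the groups on the reacting atoms in `CC[N+:1](=[CH2:7])[O-:6].CO/[CH:5]=[CH:2]/C#N>>CC[N:1]1[CH2:7][C@@H:5](OC)[C@H:2](C#N)[O:6]1`. N1 carries an ethyl group, O6 and the methylene end C7. C5 bears the methoxy group. C2 bears the cyano group. Two bonds form: C7-C5 and O6-C2. C7-N1 drops to a single bond, and C5-C2 drops to a single bond. The product ring holds N1, C7, C5, C2 and O6, five atoms in all.

The step drawn here, read from left to right, is a 1,3-dipolar cycloaddition of a nitrone to an alkene.

Now, how hard is the climb? The forecaster reasoned that the methoxy and cyano groups would polarise the alkene and should ease the climb. It judged that the substituents on both alkene carbons should add a cost at both new bonds. It also reasoned that the ethyl group and an otherwise plain nitrone should keep the barrier from being very low. And the energy of the whole step? The forecaster expected a clear release from two new sigma bonds formed at the expense of a carbon-carbon pi bond and the pi system of the nitrone. It thought that lost conjugation of the cyano group and the new ring should trim that gain.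

I fix my terms now: the level is ωB97M-V/def2-TZVP//B3LYP-D3(BJ)/def2-SVP in the gas phase, the energies are given in electronic energy and a barrier is counted from the separated molecules, unless something else is named. This step's numbers are for its endo transition state. The calculation gives a 19.2 kcal/mol barrier at ωB97M-V/def2-TZVP//B3LYP-D3(BJ)/def2-SVP in the gas phase, in electronic energy, above the separated molecules. The blind forecast of 14.0 kcal/mol for the barrier in electronic energy above the separated molecules at ωB97M-V/def2-TZVP//B3LYP-D3(BJ)/def2-SVP in the gas phase was 5.2 kcal/mol too low.

Where does the count start? I move the zero. That gives a 27.5 kcal/mol barrier at ωB97M-V/def2-TZVP//B3LYP-D3(BJ)/def2-SVP in the gas phase, in electronic energy, above the complex of the two partners. Counted from the complex of the two partners the barrier in electronic energy at B3LYP-D3(BJ)/def2-SVP in the gas phase is 10.8 kcal/mol higher than counted from the separated molecules. One caution: in a basis of this size each partner borrows the other's basis functions once the two are close, which lowers the complex and the transition state by a few kcal/mol against the separated molecules (basis-set superposition).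

Next I keep the geometries and change the level. The barrier in electronic energy above the separated molecules in the gas phase, always with the saddle point and the minima on both sides as optimised at B3LYP-D3(BJ)/def2-SVP, comes to 13.6 kcal/mol at B3LYP-D3(BJ)/def2-SVP, 20.1 kcal/mol at B3LYP/6-31G(d), 18.8 kcal/mol at B3LYP-D3(BJ)/def2-TZVP and 19.2 kcal/mol at ωB97M-V/def2-TZVP. I take the shifts one at a time. One comes with the basis and the dispersion term together: in electronic energy in the gas phase, the change from B3LYP-D3(BJ)/def2-SVP to B3LYP/6-31G(d)//B3LYP-D3(BJ)/def2-SVP raises the barrier, counted from the separated molecules, by 6.5 kcal/mol. The other comes with the basis alone: in electronic energy in the gas phase, the change from B3LYP-D3(BJ)/def2-SVP to B3LYP-D3(BJ)/def2-TZVP//B3LYP-D3(BJ)/def2-SVP raises the barrier, counted from the separated molecules, by 5.2 kcal/mol.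

Where does the step lead? I land on a reaction energy of -25.3 kcal/mol at ωB97M-V/def2-TZVP//B3LYP-D3(BJ)/def2-SVP in the gas phase, in electronic energy, between the separate, relaxed molecules of the two sides. The blind forecast of -24.0 kcal/mol for the reaction energy in electronic energy between the separate, relaxed molecules of the two sides at ωB97M-V/def2-TZVP//B3LYP-D3(BJ)/def2-SVP in the gas phase was 1.3 kcal/mol too high, which counts as a hit. The path carries a reaction energy of -14.4 kcal/mol at ωB97M-V/def2-TZVP//B3LYP-D3(BJ)/def2-SVP in the gas phase, in electronic energy, between the minima at the two ends of the path. The same path also has a reaction energy of -6.5 kcal/mol at B3LYP-D3(BJ)/def2-SVP in the gas phase, in electronic energy, between the minima at the two ends of the path.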